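Take the reaction as drawn, `CC[C:5](C(=O)OC)=[N+:7]=[N-:3].Br[C:9]#[CH:6]>>CC[C@@:5]1(C(=O)OC)[N:7]=[N:3][CH:6]=[C:9]1Br`, and look at what sits on the reacting atoms. C5 carries an ethyl group and an ester group, and it is bonded to N7, with N3 at the end of that nitrogen chain. On the other partner, C9 carries the bromine and C6 carries the hydrogen. The new bonds are C5-C9 and N3-C6, so a five-membered ring closes through C5, N7, N3, C6 and C9. The ethyl group and the ester group stay on C5, and the bromine stays on C9. C5-N7 drops to a single bond, and C6-C9 drops from a triple to a double bond.

As drawn, from left to right, this step is a 1,3-dipolar cycloaddition of a diazo compound to an alkyne.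

The saddle point and the minima on both sides were optimised at B3LYP-D3(BJ)/def2-SVP. At that saddle point the carbonyl group on C5 is s-trans. Every other level here is a single point on those structures.

Anyone deciding whether to set this up has some plain questions. How high is the barrier? How much does that number change from one level to the next? And what does the reaction energy look like at each level?

For what comes next, energies are given in electronic energy at B3LYP-D3(BJ)/def2-SVP in the gas phase and a barrier is counted from the separated molecules, unless something else is named. The optimisation level puts the step at a barrier of 12.3 kcal/mol above the separated molecules, in electronic energy at B3LYP-D3(BJ)/def2-SVP in the gas phase. For the whole change from the two starting molecules to the ring, the same calculation has a -51.5 kcal/mol reaction energy between the separate, relaxed molecules of the two sides, in electronic energy at B3LYP-D3(BJ)/def2-SVP in the gas phase.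

Now strip out the dispersion term and read the single point. This calculation has a barrier of 20.9 kcal/mol above the separated molecules, in electronic energy at B3LYP/def2-SVP//B3LYP-D3(BJ)/def2-SVP in the gas phase. Its figure for the overall change is a -42.4 kcal/mol reaction energy between the separate, relaxed molecules of the two sides, in electronic energy at B3LYP/def2-SVP//B3LYP-D3(BJ)/def2-SVP in the gas phase. What is the dispersion term worth for the barrier? At B3LYP-D3(BJ)/def2-SVP, in electronic energy, the D3(BJ) dispersion term lowers the barrier, counted from the separated molecules, by 8.6 kcal/mol.

On to a different functional with the same basis set. The next single point comes out at a barrier of 12.1 kcal/mol above the separated molecules, in electronic energy at PBE0-D3(BJ)/def2-SVP//B3LYP-D3(BJ)/def2-SVP in the gas phase, and the overall change there is a -59.3 kcal/mol reaction energy between the separate, relaxed molecules of the two sides, in electronic energy at PBE0-D3(BJ)/def2-SVP//B3LYP-D3(BJ)/def2-SVP in the gas phase. Set against the optimisation level, going from B3LYP-D3(BJ)/def2-SVP to PBE0-D3(BJ)/def2-SVP//B3LYP-D3(BJ)/def2-SVP, in electronic energy in the gas phase, moves the barrier, counted from the separated molecules, by 0.2 kcal/mol: the two values count as about the same.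

A third functional, still with the same basis set, comes next. Here the step stands at a barrier of 16.4 kcal/mol above the separated molecules, in electronic energy at ωB97X-D/def2-SVP//B3LYP-D3(BJ)/def2-SVP in the gas phase. The ring product lies at a -56.6 kcal/mol reaction energy between the separate, relaxed molecules of the two sides, in electronic energy at ωB97X-D/def2-SVP//B3LYP-D3(BJ)/def2-SVP in the gas phase. As for the shift, going from B3LYP-D3(BJ)/def2-SVP to ωB97X-D/def2-SVP//B3LYP-D3(BJ)/def2-SVP, in electronic energy in the gas phase, raises the barrier, counted from the separated molecules, by 4.1 kcal/mol.

The last level keeps that functional and changes the basis set. It has a barrier of 19.6 kcal/mol above the separated molecules, in electronic energy at ωB97X-D/def2-TZVP//B3LYP-D3(BJ)/def2-SVP in the gas phase. For the overall change it has a -51.0 kcal/mol reaction energy between the separate, relaxed molecules of the two sides, in electronic energy at ωB97X-D/def2-TZVP//B3LYP-D3(BJ)/def2-SVP in the gas phase. Measured from the optimisation level, going from B3LYP-D3(BJ)/def2-SVP to ωB97X-D/def2-TZVP//B3LYP-D3(BJ)/def2-SVP, in electronic energy in the gas phase, raises the barrier, counted from the separated molecules, by 7.3 kcal/mol.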